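Bonds to make and break in `N#C[C@@H:7]1[C:1](=O)[CH:2]=[C:8]1c1ccccc1>>N#C/[CH:7]=[C:8](/c1ccccc1)[CH:2]=[C:1]=O`: C1-C7 is the one bond that breaks, and nothing forms between atoms that were unbonded.

The step drawn here, read from left to right, is an electrocyclic ring opening of a cyclobutenone to a vinylketene.

Now the reactant, atom by atom, for my own later reference. `N#C[C@@H:7]1[C:1](=O)[CH:2]=[C:8]1c1ccccc1` has a four-membered carbon ring made up of C1, C2, C8 and C7. C1 is the ring's carbonyl carbon: it bears the oxygen and has single bonds to C2 and C7. C2 bears one hydrogen and is double-bonded to C8. C8 bears the phenyl group and has a single bond to C7. C7 is the saturated ring atom: it bears the cyano group and one hydrogen, and it is the stereocentre as drawn. So the bond that breaks joins the carbonyl carbon to the carbon with the cyano group.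

Three more bonds change. C1-C2 rises to a double bond. C8-C7 rises to a double bond. C2-C8 drops to a single bond. The carbon-oxygen double bond at C1 is drawn the same on both sides.

The product `N#C/[CH:7]=[C:8](\[CH:2]=[C:1]=O)c1ccccc1` is an open chain with two new double bonds. C1 now bears just C2 and the oxygen, with a double bond to each, which makes it the ketene carbon. C7 now bears the cyano group and its hydrogen and is no longer a stereocentre. Across C7-C8, the cyano group and C2 are drawn on the same side, with the phenyl group on the opposite side.

On geometries from B3LYP-D3(BJ)/def2-SVP throughout: electronic energies in the gas phase, with barriers from the minimum at the reactant end of the path.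

This step's barrier is 21.1 kcal/mol at B3LYP-D3(BJ)/def2-SVP and 19.3 kcal/mol at B3LYP-D3(BJ)/def2-TZVP: it moves by -1.8 kcal/mol.

Eight of ten of the 95 steps of its class computed alike show a move between -1.9 kcal/mol and -1.1 kcal/mol, with a median of -1.4 kcal/mol: this step lies inside that span.

A next step of this class computed alike: its barrier at B3LYP-D3(BJ)/def2-SVP plus the class's median, give or take 0.5 kcal/mol, is what to expect at B3LYP-D3(BJ)/def2-TZVP: it held in eight of ten or more of these steps.

For this step too the sum came within the allowance: 19.7 kcal/mol, 0.4 kcal/mol from its barrier at B3LYP-D3(BJ)/def2-TZVP; with nothing added the two barriers lie 1.8 kcal/mol apart; this step is one of the 95 steps counted.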